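Let us begin with what the forecaster could see. It could see the two structures, the bonds that change, the level and the medium. It could see no number from the calculation. You start from the same place, with the step as drawn: `O=c1o[cH:1][cH:5][cH:8][cH:4]1.COC(=O)[C:2](OC(C)=O)=[CH2:9]>>COC(=O)[C@@:2]1(OC(C)=O)[C@H:4]2C(=O)O[C@H:1]([CH:5]=[CH:8]2)[CH2:9]1`.

The step drawn here, read from left to right, is a Diels-Alder reaction of a 2-pyrone with an alkene.

Partner A is `O=c1[cH:4][cH:8][cH:5][cH:1]o1`, which bears C1, C4, C5 and C8, and partner B is `[CH2:9]=[C:2](OC(C)=O)C(=O)OC`, which bears C2 and C9. What can you read off the drawing? Partner A is a six-membered ring with a ring oxygen and a ring carbonyl. C1 is bonded to the ring oxygen, and C4 is bonded to the carbonyl carbon. In partner B, C2 carries the ester group and the acetoxy group, while C9 is the methylene end. Two bonds form, C4-C2 and C1-C9, and the product has a double bond between C5 and C8, while C2-C9, C1-C5 and C4-C8 drop to single bonds.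

Now follow the forecaster's reasoning. The forecaster mistakenly reasoned that the ring oxygen would enrich C1 and that C4 would stay comparatively poor next to the ring carbonyl, when in fact those two groups make C4 the electron-rich end of the diene and C1 the electron-poor one. It judged that the ester group on C2 would make C9 the more electrophilic end of partner B. From this and its mistaken view of the ring, it concluded that C1 and C9 should be the better-matched pair. The forecaster expected C2 to approach C4 more reluctantly because C2 would become a quaternary centre. That should leave C4-C2 clearly longer than C1-C9 at the transition state.

What about the height of the barrier? The forecaster reasoned that two neutral partners should face a modest electronic climb, and that the entropy lost when two molecules join should add considerably to the free energy. The forecaster judged that the transition state should be early because both forming bonds would still be long and the pyrone ring only partly disrupted.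

Now turn to the calculation. You are looking at the transition state in which a conjugated carbonyl group is turned s-trans to the reacting double bond beside it. Take the bond at the quaternary carbon: the optimised structure has a C4-C2 distance of 2.37 Å at the transition state. The forecast of 2.60 Å for C4-C2 is 0.23 Å longer than the calculated value.

And the bond at the methylene end? Here the same structure has a C1-C9 distance of 2.05 Å. The forecast of 2.10 Å for C1-C9 is 0.05 Å longer than the calculated value and counts as a hit.

For comparison, the finished bonds in the product have a C4-C2 distance of 1.57 Å at the product end of the path and a C1-C9 distance of 1.54 Å.

How far have the two bonds come? You need one definition here: the bond orders are of Wiberg's kind, in the IAO basis and the charges are IAO charges, at B3LYP-D3(BJ)/def2-SVP. The forming pair shows a C4-C2 bond order of 0.29 at the transition state and a C1-C9 bond order of 0.47. C4-C2 has made 31% of its change in bond order, and C1-C9 has made 48% of its change in bond order. On average the two forming bonds stand at 40% of their change in bond order.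

Now the look of the transition state as a whole. The blind forecast that the transition state would be early holds: this is an early transition state. At the transition state, C1-C9 is further along than C4-C2. For the pair, the calculation reports a synchronicity of 0.79 at the transition state. The path runs in one stage.

What is happening inside the partners meanwhile? The ring of partner A has a C8-C5 bond order of 1.49 at the transition state, a C4-C8 bond order of 1.38 and a C5-C1 bond order of 1.30. Partner B has a C2-C9 bond order of 1.40.

Which orbital pair stands closer in energy? The gap from the HOMO of partner B to the LUMO of partner A at B3LYP-D3(BJ)/def2-SVP, 5.6 eV, is larger than the gap from the HOMO of partner A to the LUMO of partner B at B3LYP-D3(BJ)/def2-SVP, 5.3 eV.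

That brings you to the energies. What follows is free energy (low modes after Grimme, 1 atm) at B3LYP-D3(BJ)/def2-TZVP on geometries from B3LYP-D3(BJ)/def2-SVP in the gas phase wherever nothing else is named, with each barrier counted from the separated molecules. Each partner has to bend into its transition-state shape, and that bending has a price. The electronic distortion energy of partner A at B3LYP-D3(BJ)/def2-SVP in the gas phase, 22.8 kcal/mol, is larger than that of partner B, 13.4 kcal/mol. Once bent, the two partners meet with an electronic interaction energy of -22.7 kcal/mol between the two distorted partners at the transition state at B3LYP-D3(BJ)/def2-SVP in the gas phase.

The overall balance of the step is a reaction energy in free energy (low modes after Grimme, 1 atm) between the separate, relaxed molecules of the two sides at B3LYP-D3(BJ)/def2-TZVP//B3LYP-D3(BJ)/def2-SVP in the gas phase that comes to 0.3 kcal/mol.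

How high is the pass between the two ends? Counting electronic energy, you find a barrier of 13.6 kcal/mol in electronic energy above the separated molecules at B3LYP-D3(BJ)/def2-SVP in the gas phase. Counting free energy, you reach a barrier of 34.1 kcal/mol in free energy (low modes after Grimme, 1 atm) above the separated molecules at B3LYP-D3(BJ)/def2-TZVP//B3LYP-D3(BJ)/def2-SVP in the gas phase. The blind forecast of 27.0 kcal/mol for the barrier in free energy (low modes after Grimme, 1 atm) above the separated molecules at B3LYP-D3(BJ)/def2-TZVP//B3LYP-D3(BJ)/def2-SVP in the gas phase lies 7.1 kcal/mol under the calculated value. With the geometries unchanged, a better level, ωB97M-V/def2-TZVP, gives this step a reaction energy of -12.5 kcal/mol in free energy. In free energy the step is therefore downhill, not uphill.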